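`Cl[C:1]([CH:5]=[CH2:3])=[CH2:8].CO/[CH:9]=[CH:7]/C=O`

Bonds to make: C3-C9 forms and C8-C7 forms, and each new bond joins one molecule to the other. In the same step C5-C1 rises to a double bond, while C3-C5, C1-C8 and C9-C7 each drop to a single bond. The whole change as drawn is `Cl[C:1]([CH:5]=[CH2:3])=[CH2:8].CO/[CH:9]=[CH:7]/C=O>>CO[C@@H:9]1[CH2:3][CH:5]=[C:1](Cl)[CH2:8][C@H:7]1C=O`.

Now the two molecules. The diene is `Cl[C:1]([CH:5]=[CH2:3])=[CH2:8]`, an open chain of four carbons running C8, C1, C5, C3. C8 and C3 are its two methylene ends. C1 is an inner carbon and carries the chlorine. C5 is the other inner carbon and carries a hydrogen. So the chlorine sits on the carbon next to the methylene end C8, and the other methylene end, C3, has a plain hydrogen-bearing carbon beside it.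

The partner is `CO/[CH:9]=[CH:7]/C=O`, an aldehyde with a carbon-carbon double bond between C9 and C7, drawn trans. C9 carries a methoxy group, attached through its oxygen, and a hydrogen. C7 carries the formyl group and a hydrogen. Both reacting carbons of this molecule therefore have a substituent directly on them.

The reacting atoms form a ring of six atoms at the transition state, which is exo and has the formyl group's carbonyl s-cis to the C9-C7 double bond.

The product is `CO[C@@H:9]1[CH2:3][CH:5]=[C:1](Cl)[CH2:8][C@H:7]1C=O`, a chlorinated cyclohexene. Its ring runs C9, C3, C5, C1, C8, C7 and back to C9. The chlorine stays on C1, and the ring's one double bond has C1 at one end and C5, with its hydrogen, at the other. C3 and C8 are now ring methylene groups. The methoxy group stays on C9 and the formyl group on C7, on neighbouring ring carbons, and both of these carbons are stereocentres. Counting round the ring, C7 is two bonds from the chlorine-bearing carbon, and C9 is three bonds from it in either direction.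

As drawn, this reaction is a Diels-Alder reaction; a card of that class is counted over 50 such reactions that we have computed ourselves, each with a path that joins its two ends; all of them are computed here along the path that puts the dienophile's carbonyl, cyano or nitro group exo (away from the diene's inner carbons) and places the carbon that bears it 1,3 to the diene's substituted carbon on the new ring, and pair a 2-substituted open-chain diene with an (E)-1,2-disubstituted alkene. A barrier counts from the separated molecules; all energies are electronic, at ωB97M-V/def2-TZVP//B3LYP-D3(BJ)/def2-SVP in the gas phase. On the card the middle eight tenths of the barriers run from 16.4 kcal/mol to 24.2 kcal/mol, around a median of 19.4 kcal/mol. The card's test on itself: each member is left out in turn and given the median of the others; the mean absolute error is 2.6 kcal/mol, and 54% of the estimates lie within two kcal/mol. This reaction's own estimate, made without it, is 19.3 kcal/mol. Calculated, the barrier is 24.2 kcal/mol. This barrier lies at the upper edge of the span in which eight of ten of the card's barriers lie. The estimate is 4.9 kcal/mol too low; this miss is larger than the card's mean error, 2.6 kcal/mol. At the saddle point, C3-C9: between 2.07 Å and 2.18 Å in eight of ten of the card's reactions, 2.13 Å by the card's estimate, 2.05 Å in the calculation; C8-C7: between 2.26 Å and 2.47 Å in eight of ten of the card's reactions, 2.38 Å by the card's estimate, 2.32 Å in the calculation. As judged by how far its bonds have changed, the saddle point is central.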